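Bonds to make and break, read straight off `CC(=O)[N-:9][N+:8](C)=[CH2:4].COC(=O)O[CH:5]=[CH2:6]>>COC(=O)O[C@H:5]1[CH2:4][N:8](C)[N:9](C(C)=O)[CH2:6]1`: C4-C5 and N9-C6 have to be made, and no bond has to break outright.

The step drawn here, read from left to right, is a 1,3-dipolar cycloaddition of an azomethine imine to an alkene.

The azomethine imine `[CH2:4]=[N+:8](C)[N-:9]C(C)=O` has a chain of three atoms, C4, N8 and N9. C4 is a methylene end, double-bonded to N8. N8 carries the formal plus charge and a methyl group. N9 carries the formal minus charge and an acetyl group. The alkene `[CH2:6]=[CH:5]OC(=O)OC` is methyl vinyl carbonate: C5 is its substituted carbon, with one hydrogen and the oxygen of the methoxycarbonyloxy group, and C6 is its methylene end. The product `COC(=O)O[C@H:5]1[CH2:4][N:8](C)[N:9](C(C)=O)[CH2:6]1` is a neutral pyrazolidine, a five-membered ring running C5, C4, N8, N9, C6 and back to C5. In this ring, C4-N8 drops to a single bond, and C5-C6 drops to a single bond as well. Neither N8 nor N9 bears a formal charge any more. C5 is now a stereocentre, drawn with one configuration.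

All energies are electronic energies in the gas phase; by reaction energy is meant the difference between the separate, relaxed molecules of the two sides; the geometries come from B3LYP-D3(BJ)/def2-SVP and stay the same at both levels. From M06-2X/def2-TZVP to ωB97M-V/def2-TZVP this step's reaction energy goes from -48.0 kcal/mol to -50.8 kcal/mol: a shift of -2.8 kcal/mol. For this class (238 counted steps), the median shift is -2.9 kcal/mol and eight of ten fall between -3.4 kcal/mol and -2.3 kcal/mol; among those counted, this step lies inside that span. On a further step of the class, its reaction energy at M06-2X/def2-TZVP less 2.9 kcal/mol stands for the one at ωB97M-V/def2-TZVP; 0.6 kcal/mol is the margin, that span's farthest reach from its median; the margin tells how well the one level can stand in for the other in this class, not how accurate either is. This step by the rule: -48.0 kcal/mol less 2.9 kcal/mol comes to -50.9 kcal/mol; the value computed at ωB97M-V/def2-TZVP is -50.8 kcal/mol, a gap of 0.1 kcal/mol, inside the margin.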